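`CC[C:1](C)=[N+:2]=[N-:4].C[C:5]#[C:9]CC#N`

What happens to the barrier when a diazo compound adds to an alkyne and the group on the alkyne carbon C9 is changed from cyanomethyl to acetoxymethyl? The two reactions as drawn are `CC[C:1](C)=[N+:2]=[N-:4].C[C:5]#[C:9]CC#N>>CC[C@@:1]1(C)[N:2]=[N:4][C:5](C)=[C:9]1CC#N` and `CC[C:1](C)=[N+:2]=[N-:4].CC(=O)OC[C:9]#[C:5]C>>CC[C@:1]1(C)[N:2]=[N:4][C:5](C)=[C:9]1COC(C)=O`. On the diazo side, C1 carries an ethyl and a methyl group and is double-bonded to N2, with N4 at the terminus. On the alkyne side, C5 carries a methyl group and C9 carries the group that varies. The new bonds are C1-C9 and N4-C5, and they close a ring of five atoms that holds both nitrogens. C1-N2 drops to a single bond, and C9-C5 goes from triple to double as drawn. C9 is thus a reacting atom. The cyano group or the acetoxy group itself stands on the methylene attached to C9, a saturated carbon between it and the triple bond.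

The forecaster reasoned that the methylene would insulate both groups from the triple bond and that their influence would reach C9 by induction and by their size. It assumed that a diazo carbon with two alkyl groups would be electron-rich and would react faster with an alkyne poorer in electrons. The forecaster argued that the cyano group should withdraw electrons more strongly than the acetoxy oxygen, and that C9 should then be readier to bond to C1. It also expected the thin cyanomethyl group to leave C9 more open to C1 than the acetoxymethyl group would. The forecaster concluded that the cyanomethyl member would have the lower barrier, and it guessed a figure for the gap.

Unless the sentence names something else, read every energy as electronic energy at ωB97M-V/def2-TZVP on geometries from B3LYP-D3(BJ)/def2-SVP in the gas phase and every barrier as measured from the separated molecules. The blind forecast that the cyanomethyl member would have the lower barrier does not hold: the barrier in electronic energy above the separated molecules at ωB97M-V/def2-TZVP//B3LYP-D3(BJ)/def2-SVP in the gas phase for the acetoxymethyl member, 10.9 kcal/mol, is lower than that for the cyanomethyl member, 13.2 kcal/mol. For the size of the difference, the blind forecast of 1.2 kcal/mol for the gap by which the cyanomethyl member would lie below the other, both barriers taken in electronic energy above the separated molecules at ωB97M-V/def2-TZVP//B3LYP-D3(BJ)/def2-SVP in the gas phase, came out 3.5 kcal/mol too large. In the calculation, the barrier in electronic energy above the separated molecules at ωB97M-V/def2-TZVP//B3LYP-D3(BJ)/def2-SVP in the gas phase of the acetoxymethyl member lies 2.3 kcal/mol below that of the cyanomethyl member.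

Now the two transition states. The bonds to ask about are C1-C9, at the carbon bearing the varied group, and then N4-C5, at the other alkyne carbon. Bond orders are Wiberg bond orders in the IAO basis, at B3LYP-D3(BJ)/def2-SVP. In the optimised structures, the transition state is early in both members. For these two bonds and the balance between them, the two members are about the same in the mean share of their change in bond order that the two forming bonds have made, the share of its change in bond order that C1-C9 has made, the share of its change in bond order that N4-C5 has made and the synchronicity, all at the transition state.

The step ends at the ring product, and the reaction energy in electronic energy between the separate, relaxed molecules of the two sides at ωB97M-V/def2-TZVP//B3LYP-D3(BJ)/def2-SVP in the gas phase for the cyanomethyl member, -62.0 kcal/mol, and that for the acetoxymethyl member, -62.2 kcal/mol, are about the same. Taken at the level of the geometries, the barrier in electronic energy above the separated molecules at B3LYP-D3(BJ)/def2-SVP in the gas phase for the cyanomethyl member, 10.1 kcal/mol, is higher than that for the acetoxymethyl member, 7.3 kcal/mol.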